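In `CC(C)[S@@:8](=O)[O:9][C:2](C)(C)[C:3]#[CH:6]>>CC(C)[S@:8](=O)([CH:6]=[C:3]=[C:2](C)C)=[O:9]`, the bond C6-S8 has to be made and the bond C2-O9 has to be broken. The step drawn here, read from left to right, is a [2,3] rearrangement of a propargyl sulfinate to an allenyl sulfone. On the left, O9 stands between the sulfur atom S8 and the carbon C2. C2 carries two methyl groups and the alkyne carbon C3, and C3 is triply bonded to the terminal carbon C6, which bears one hydrogen. S8 carries an isopropyl group and a second oxygen atom, and both stay on S8 in the drawing. On the right, S8 is bonded to C6 and to two oxygen atoms, and C6, C3 and C2 form an allene chain with the two methyl groups on C2. Other bonds change as drawn too: C3-C2 rises to a double bond, O9-S8 rises to a double bond, and the triple bond C6-C3 becomes a double bond. At the saddle point the reacting atoms C2, C3, C6, S8 and O9 form a ring of five atoms.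

The saddle point and the minima on both sides were optimised at B3LYP-D3(BJ)/def2-SVP, and every other level discussed here is a single point on those geometries. Two questions stay open. How far does the barrier differ from one level to the next, and in which direction? Does the reaction energy keep one sign across the levels? Here the level is B3LYP-D3(BJ)/def2-SVP in the gas phase, energies are told in electronic energy and a barrier is measured from the reactant at its lowest located minimum, save where something else is named.

The shifts come first, and each is counted from the geometry's own level. The opening pair of single points shares one basis set. Set against B3LYP-D3(BJ)/def2-SVP, B3LYP/6-31G(d)//B3LYP-D3(BJ)/def2-SVP lowers the barrier, counted from the reactant at its lowest located minimum, by 1.5 kcal/mol; both barriers are in electronic energy in the gas phase. In the same basis set, set against B3LYP-D3(BJ)/def2-SVP, B3LYP-D3(BJ)/6-31G(d)//B3LYP-D3(BJ)/def2-SVP lowers the barrier, counted from the reactant at its lowest located minimum, by 3.2 kcal/mol; both barriers are in electronic energy in the gas phase. The next pair of single points shares one functional. Set against B3LYP-D3(BJ)/def2-SVP, M06-2X/6-311+G(d,p)//B3LYP-D3(BJ)/def2-SVP raises the barrier, counted from the reactant at its lowest located minimum, by 5.6 kcal/mol; both barriers are in electronic energy in the gas phase. For the other basis set of that pair, set against B3LYP-D3(BJ)/def2-SVP, M06-2X/6-31G(d)//B3LYP-D3(BJ)/def2-SVP raises the barrier, counted from the reactant at its lowest located minimum, by 5.6 kcal/mol; both barriers are in electronic energy in the gas phase. The remaining single point keeps the basis set of the geometry's own level. Set against B3LYP-D3(BJ)/def2-SVP, PBE0-D3(BJ)/def2-SVP//B3LYP-D3(BJ)/def2-SVP moves the barrier, counted from the reactant at its lowest located minimum, by 0.4 kcal/mol: the two values count as about the same; both barriers are in electronic energy in the gas phase.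

The barriers themselves come next, in the same sequence. Keeping the structures of the saddle point and of the minima on both sides as B3LYP-D3(BJ)/def2-SVP gave them, the barrier in electronic energy above the reactant at its lowest located minimum in the gas phase is 30.3 kcal/mol at B3LYP-D3(BJ)/def2-SVP, 28.8 kcal/mol at B3LYP/6-31G(d), 27.1 kcal/mol at B3LYP-D3(BJ)/6-31G(d), 35.9 kcal/mol at M06-2X/6-311+G(d,p), 35.9 kcal/mol at M06-2X/6-31G(d) and 30.7 kcal/mol at PBE0-D3(BJ)/def2-SVP.

Now the reaction energies, in that sequence again, between the two structures drawn at the start. The calculation opens the series with a reaction energy of -1.5 kcal/mol at B3LYP-D3(BJ)/def2-SVP in the gas phase, in electronic energy, between the reactant and the product, each at its lowest located minimum. Next comes a reaction energy of -7.6 kcal/mol at B3LYP/6-31G(d)//B3LYP-D3(BJ)/def2-SVP in the gas phase, in electronic energy, between the reactant and the product, each at its lowest located minimum. The same basis set then carries a reaction energy of -7.7 kcal/mol at B3LYP-D3(BJ)/6-31G(d)//B3LYP-D3(BJ)/def2-SVP in the gas phase, in electronic energy, between the reactant and the product, each at its lowest located minimum. The series continues with a reaction energy of 0.4 kcal/mol at M06-2X/6-311+G(d,p)//B3LYP-D3(BJ)/def2-SVP in the gas phase, in electronic energy, between the reactant and the product, each at its lowest located minimum. Beside it stands a reaction energy of -2.6 kcal/mol at M06-2X/6-31G(d)//B3LYP-D3(BJ)/def2-SVP in the gas phase, in electronic energy, between the reactant and the product, each at its lowest located minimum. The series closes with a reaction energy of -5.9 kcal/mol at PBE0-D3(BJ)/def2-SVP//B3LYP-D3(BJ)/def2-SVP in the gas phase, in electronic energy, between the reactant and the product, each at its lowest located minimum. Outside that comparison, ωB97M-V/def2-TZVP, which benchmarks usually find more accurate, gives this step a barrier of 30.7 kcal/mol and a reaction energy of -13.6 kcal/mol on the same geometries. In electronic energy the step is therefore downhill, not uphill.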